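`C/[N+:2]([CH2-:3])=[CH:7]\C.C[C:4]#[C:6]Br`

Two carbon-carbon bonds have to be made, C7-C4 and C3-C6; as drawn, nothing has to be broken outright. The whole reaction is `C/[N+:2]([CH2-:3])=[CH:7]\C.C[C:4]#[C:6]Br>>C[N:2]1[CH2:3][C:6](Br)=[C:4](C)[C@@H:7]1C`.

What do the structures offer? The first partner, `C/[N+:2]([CH2-:3])=[CH:7]\C`, has a positively charged nitrogen N2 between two carbons. C3 is a methylene end that carries the negative formal charge. C7 is drawn with a double bond to N2 and bears a methyl group. The second partner, `C[C:4]#[C:6]Br`, is an alkyne. Its carbon C4 bears a methyl group and its carbon C6 bears the bromine.

What does the product ask of them? In `C[N:2]1[CH2:3][C:6](Br)=[C:4](C)[C@@H:7]1C` the methylene carbon C3 is joined to the brominated C6, and C7 is joined to the methylated C4. C7-N2 drops to a single bond, and the triple bond C4-C6 is drawn as a double bond in the product. N2 has no formal charge there, and neither has C3. The product holds a ring of five atoms: N2, C3, C6, C4 and C7.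

The reacting atoms at the transition state form a ring of five atoms as well. Three things are open. How high is the barrier? Where on the path does the transition state lie? Is there any stop on the way between the partners and the ring?

Two conventions are needed for the walk along the path. For the energies, barriers are counted from the complex of the two partners; unless something else is named they are given in electronic energy, in the gas phase, at B3LYP-D3(BJ)/def2-SVP. For the bonds, the bond orders are of Wiberg's kind, in the IAO basis.

Where do the two pairs of carbons stand at the reactant end of the path? In the calculation, 2% into the stretch of the path in which the bonds change, the electronic energy at B3LYP-D3(BJ)/def2-SVP in the gas phase stands at 2.0 kcal/mol above the complex of the two partners; C7-C4 is 2.94 Å long (bond order 0.05), C3-C6 is 2.88 Å long (0.06).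

How high is the top? The computed path passes over a barrier in electronic energy above the complex of the two partners at B3LYP-D3(BJ)/def2-SVP in the gas phase that comes to 2.5 kcal/mol. A second level, applied to the same geometries, yields a barrier in electronic energy above the complex of the two partners at ωB97M-V/def2-TZVP//B3LYP-D3(BJ)/def2-SVP in the gas phase that comes to 3.1 kcal/mol.

Where does that top lie? On the scale used for the points of the path, the transition state comes at 16% of the stretch of the path in which the bonds change. Judged by how far the bond changes have come, the transition state is early.

How do the two new bonds compare there? By the bond orders, at the transition state, C3-C6 and C7-C4 are about equally far along.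

Is there a stop on the way? The path runs in one stage.

What remains to look at is the product end, where the two carbon-carbon distances and the energy tell how the ring stands. Close to the end of the walk, 98% into the stretch of the path in which the bonds change, the electronic energy at B3LYP-D3(BJ)/def2-SVP in the gas phase stands at 64.7 kcal/mol below the complex of the two partners; C7-C4 is 1.72 Å long (bond order 0.87), C3-C6 is 1.54 Å long (0.98).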